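Question: in `COCc1cccc[c:9]1[O:5][C:3](SC)=[S:2]>>COCc1cccc[c:9]1[S:2][C:3](SC)=[O:5]`, which atoms carry the bonds C9-S2 and C9-O5 that have to be made and broken, and what sits at those atoms? As drawn, from left to right, this step is a 1,3 shift of an aryl group from oxygen to sulfur in O-aryl thiono compounds. The bond to be made is C9-S2 and the bond to be broken is C9-O5, and both belong to the ring carbon C9. The reactant is a benzene ring with two neighbouring substituents. C9 carries O5, and the ring carbon next to C9 carries a methoxymethyl group, joined to the ring through its methylene carbon, which in turn bears the methoxy oxygen. O5 is a bridge with two single bonds, one to C9 and one to C3. C3 is the carbon of a dithiocarbonate group: besides O5 it bears S2 by a double bond and the sulfur of a methylthio group by a single bond. S2 is terminal, with C3 as its sole neighbour. Neither molecule has a formal charge. In the product, C9 bears S2, which now bridges the ring and C3. C3-S2 drops to a single bond, O5-C3 rises to a double bond, and O5, bonded to C3 alone, is a carbonyl oxygen. The two barriers are taken from the reactant at its lowest located minimum; one level serves throughout, B3LYP-D3(BJ)/def2-SVP, for geometries and harmonic frequencies too; free energies are for an ideal gas at 1 atm, 298.15 K; in this class one molecule passes through the saddle point. From electronic to Gibbs free energy a barrier adds three changes: zero-point energy, thermal enthalpy, and entropy times minus the temperature. On this step a correction of -1.8 kcal/mol links the electronic barrier, 40.7 kcal/mol, to the barrier in free energy, 38.9 kcal/mol. Among 253 steps of this class the correction runs from -1.8 kcal/mol to -0.4 kcal/mol in four cases of five, with -1.1 kcal/mol as its median; the step told here lies at the lower end of that range. A margin of 0.7 kcal/mol around the electronic barrier less 1.1 kcal/mol took in at least four in five of these steps: keep it for a further step. The rule's answer for this step is 39.6 kcal/mol, the calculated barrier 38.9 kcal/mol; they part by 0.7 kcal/mol: inside the margin.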